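Trace the step `C[C@H]1[C@H](C(F)(F)F)[C@@H:1]2[CH:9]=[CH:2][C@H:7]1[N:8]=[N:4]2>>C[C@H]1[C@H](C(F)(F)F)[CH:1]=[CH:9][CH:2]=[CH:7]1.[N:8]#[N:4]` along its path, and state how high its barrier lies and how its two breaking bonds behave.

C1 carries N4 and stands next to the ring carbon that bears the trifluoromethyl group. C7 carries N8 and stands next to the ring carbon that bears the methyl group. A double bond joins N8 to N4, and a second double bond, between C9 and C2, links C1 to C7 by the other bridge. Two bonds break, C7-N8 and N4-C1, and N8 and N4 leave as the nitrogen molecule. In the drawn product, C1-C9 and C7-C2 are double bonds, C9-C2 is a single bond and N8-N4 is a triple bond. The step drawn here, read from left to right, is a retro-Diels-Alder loss of dinitrogen from the bicyclic adduct of an azine and an alkene.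

The forecaster reasoned that the trifluoromethyl group would slightly destabilize developing positive character at C1. It reasoned that the methyl side would support such character better, so C7-N8 should change before N4-C1. The forecaster judged this asymmetry to be small, so the step should run in one stage through one transition state. The forecaster argued that the step would be strongly exothermic, so the transition state should be early. The forecaster reasoned that the conjugated diene product would lower the barrier somewhat.

Turning to the calculation, what follows is electronic energy at B3LYP-D3(BJ)/def2-SVP in the gas phase, with each barrier counted from the minimum at the reactant end of the path, wherever nothing else is named. Charges are IAO charges and bond orders are Wiberg bond orders in the IAO basis.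

Where on the path does the transition state lie? The transition state lies at 25% of the stretch of the path in which the bonds change. The blind forecast that the transition state would be early holds: judged by how far the bond changes have come at the transition state, 36% on average (under 40% early, over 60% late), the transition state is early; the per cent of the stretch says where it lies on the way, which is another measure.

How high is the barrier? The calculation gives a 9.7 kcal/mol barrier in electronic energy above the minimum at the reactant end of the path at ωB97M-V/def2-TZVP//B3LYP-D3(BJ)/def2-SVP in the gas phase, beside a 6.4 kcal/mol barrier in electronic energy above the minimum at the reactant end of the path at B3LYP-D3(BJ)/def2-SVP in the gas phase. The blind forecast of 27.0 kcal/mol for the barrier in electronic energy above the minimum at the reactant end of the path at B3LYP-D3(BJ)/def2-SVP in the gas phase proved 20.6 kcal/mol too high.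

Do C7-N8 and N4-C1 change together or one after the other? The blind forecast that C7-N8 would change before N4-C1 along the path does not hold: along the path N4-C1 and C7-N8 change together. C7-N8 is half changed at 34% of the stretch of the path in which the bonds change, and N4-C1 is half changed at 33% of that stretch. N4-C1 and C7-N8 are about equally far along at the transition state. For the overall course, the blind forecast that the path would run in one stage holds: along the path the bonds change in one stage.

The atoms to watch now are C7 and N8 on one side and N4 and C1 on the other: once 52% of the stretch of the path in which the bonds change lies behind, the electronic energy at B3LYP-D3(BJ)/def2-SVP in the gas phase has come to 3.4 kcal/mol below the minimum at the reactant end of the path; C7-N8 measures 2.08 Å (bond order 0.25), N4-C1 measures 2.11 Å (0.24). Staying with these two pairs of atoms, once 100% of that stretch lies behind, the energy has come to -24.2 kcal/mol; C7-N8 measures 2.56 Å (bond order 0.05), N4-C1 measures 2.53 Å (0.05).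

At 100% of that stretch the path is not yet at its end: the energy there lies 12.1 kcal/mol above the minimum at the product end of the path. The step as a whole has a -36.3 kcal/mol reaction energy in electronic energy between the minima at the two ends of the path at B3LYP-D3(BJ)/def2-SVP in the gas phase.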